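`CCC/[C:5](C)=[S+:7]/[O-:9].c1cncc([C:4]#[CH:3])c1`

Five atoms carry all the bond changes at the transition state, and they form a ring: C5, S7, O9, C4 and C3. Drawn out, the reaction is `CCC/[C:5](C)=[S+:7]/[O-:9].c1cncc([C:4]#[CH:3])c1>>CCC[C@@:5]1(C)[S:7][O:9][C:4](c2cccnc2)=[CH:3]1`.

Sulfur partner: C5 is double-bonded to S7, and S7 is bonded to O9, with a formal plus on S7 and a formal minus on O9. C5 also holds a methyl group and a propyl group. Other partner: a terminal triple bond between C3 and C4, with the hydrogen on C3 and a nitrogen-bearing ring, attached through a ring carbon, on C4.

Now look at the ends of each unit. The sulfur partner offers C5 and O9 as its two ends, with S7 in the middle; the triple bond offers C3 and C4. Joining end to end closes a ring, so two bonds must form. The product pairs the ends one way: C5 goes to C3, the carbon with the hydrogen, and O9 goes to C4, the carbon with the nitrogen-bearing ring.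

So C5-C3 forms and O9-C4 forms, and no bond breaks outright. C5-S7 drops to a single bond. C3-C4 drops to a double bond, which lies inside the new ring of `CCC[C@:5]1(C)[CH:3]=[C:4](c2cccnc2)[O:9][S:7]1`. The formal charges on S7 and O9 are gone in the product. C5 in the product has four different neighbours: methyl, propyl, S7 and C3. It is a stereocentre. The nitrogen-bearing ring stands unchanged on C4, and the methyl and propyl groups stay on C5.

Energies are electronic, at B3LYP-D3(BJ)/def2-SVP; the barrier is counted from the complex of the two partners; each number in a solvent rests on single points at the gas-phase geometries and is set against the gas phase; 0.5 kcal/mol or less counts as about the same. The structure in question is the saddle point, where C5-C3 and O9-C4 are the two forming bonds. For this step the calculation gives a barrier of 22.3 kcal/mol in the gas phase. The hydrogen on C3 stays on C3 on both sides of the step. With the conductor-like model, acetonitrile lowers the barrier by 0.1 kcal/mol; toluene leaves it unchanged to the tenth of a kcal/mol: both count as about the same as in the gas phase. O9 keeps its bond to S7 on both sides of the step. With SMD, acetonitrile lowers the barrier by 0.4 kcal/mol; toluene lowers it by 0.2 kcal/mol: both count as about the same as in the gas phase. For each solvent the two continuum models, the conductor-like one and SMD, give barriers within 0.5 kcal/mol of each other. By charge is meant the IAO charge. The labelled atoms are C3 and C4 of the triple bond and C5, S7 and O9 of the sulfur partner; at them C5-C3 and O9-C4 form, C5-S7 drops to a single bond, C3-C4 drops to a double bond, and S7-O9 is drawn as a single bond on both sides. At the transition state the labelled atoms bear 0.30 e less charge, signs aside, than at the reactant end of the path. Take 100 steps computed alike whose labelled atoms bear over 0.10 e less charge, signs aside, at the transition state: acetonitrile in the conductor-like model lowers the barrier in 31 of them, leaves it about the same in 35 and raises it in 34; this step is among the 35 with about the same barrier; in SMD acetonitrile leaves this step's barrier about the same. This step's gas-phase barrier is better taken from ωB97M-V/def2-TZVP, which on the same geometries gives 30.0 kcal/mol.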